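`C1CC(/[CH:9]=[CH:4]/[CH2:3][B:5]2OCCO2)C1>>C1CC([C@H:9]([CH:4]=[CH2:3])[B:5]2OCCO2)C1`

`Brc1ccc(/[CH:9]=[CH:4]/[CH2:3][B:5]2OCCO2)cc1>>Brc1ccc([C@H:9]([CH:4]=[CH2:3])[B:5]2OCCO2)cc1`

Taken from left to right as drawn, the one reaction is a 1,3-borotropic shift of an allylboron compound and so is the other.

Both reactions have the same three-carbon chain, C3, C4 and C9, and the same boron atom, B5. The ring that carries boron has five atoms: one boron, two oxygen and two carbon. On the left-hand side of each reaction, B5 is bonded to C3, a methylene carbon, and C4 and C9 are joined by a double bond. On the right-hand side, B5 is bonded to C9, and C3 is a methylene end doubly bonded to C4. The new bond is B5-C9, and the B5-C3 bond is lost. C4-C9 drops to a single bond, and C3-C4 rises to a double bond. On the right-hand side, C9 is a stereocentre bearing boron, C4, hydrogen and the group that varies.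

That group is the one difference between the two reactions. In the cyclobutyl member it is a four-membered carbon ring, joined to C9 through one ring carbon. In the 4-bromophenyl member it is a benzene ring, joined to C9 through one ring carbon, with bromine on the ring carbon opposite that attachment. On both sides of each reaction the group sits directly on C9, an atom whose bonds change: on the left-hand side C9 is an alkene carbon at the end of the chain remote from boron, and on the right-hand side C9 carries B5.

The four numbers rest on the structures optimised in the gas phase; lower means further towards the negative; at 1.0 kcal/mol or less apart, two reaction energies are too close to call; neither the kind of energy nor the level changes: each number is an electronic reaction energy at B3LYP-D3(BJ)/def2-SVP; right-hand side less left-hand side, taken between the reactant and the product, each at its lowest located minimum: that is either member's reaction energy.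

The cyclobutyl member has a reaction energy of 2.4 kcal/mol in the gas phase, the 4-bromophenyl member one of 6.1 kcal/mol; the cyclobutyl member's reaction energy is the lower of the two, by 3.7 kcal/mol.

In a conductor-like polarizable continuum model of toluene the cyclobutyl member shows a reaction energy of 2.4 kcal/mol, the 4-bromophenyl member one of 6.3 kcal/mol; the difference comes to 3.9 kcal/mol, and the lower value belongs to the cyclobutyl member.

On paper, the 4-bromophenyl member's reaction forwards and the cyclobutyl member's backwards add up to an exchange, whose energy is the 4-bromophenyl member's reaction energy less the cyclobutyl member's.

Between the gas phase and the conductor-like model of toluene the shifts in reaction energy are 0.0 kcal/mol for the cyclobutyl member, +0.2 kcal/mol for the 4-bromophenyl member; with its sign, the difference is +3.7 kcal/mol before and +3.9 kcal/mol after the change, 0.2 kcal/mol apart.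

The count for this class covers 88 pairs built from 89 reactions: the median sizes are 0.2 kcal/mol for the shift of a reaction energy and 0.2 kcal/mol for the change of a difference; in eight pairs out of ten the change stays at 0.4 kcal/mol or less; a lower member is named in the gas phase in 69 pairs; in the conductor-like model of toluene that member stays lower in 69, gives way in none, and the call is too close in none; that count includes this pair.

In the case of one more pair from this class, take the difference in the conductor-like model of toluene to be its value in the gas phase: within 0.4 kcal/mol of that value eight times out of ten; the ranking is kept in 69 of 69 ranked pairs; here the difference is no steadier than a single reaction energy, whose median shift is 0.2 kcal/mol against 0.2 kcal/mol; the 0.4 kcal/mol reflects how the differences scatter, not how accurate the continuum model is.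

In this pair the difference changes by 0.2 kcal/mol, within the rule's 0.4 kcal/mol; the cyclobutyl member stays the lower member, in the gas phase and in the conductor-like model of toluene.

How often such an estimate holds was counted on some computed cases of the class; for further cases it may hold less often.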